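`C=[C:2]([CH:3]=O)[C:6](N)=[C:1](N)N`

Two amino groups sit on C1 and a third sits on C6, and a double bond joins these two carbons. C6 is also bonded to C2, which carries a formyl group through its carbon C3 and is joined by a double bond to a methylene end. Neither C1 nor C6 nor C2 bears a hydrogen. The reactant `C=[C:2]([CH:3]=O)[C:6](N)=[C:1](N)N` is a neutral, open-chain conjugated diene: the methylene carbon, C2, C6 and C1 make up its chain of four carbons, the formyl group stands on the inner carbon C2, and the three nitrogens stand on C6 and on the terminal carbon C1. The reaction, with one molecule on each side, is `C=[C:2]([CH:3]=O)[C:6](N)=[C:1](N)N>>C=[C:2]=[C:6](N)[C:1](N)(N)[CH:3]=O`. By its class are meant the steps of two public data sets, computed anew, that share its pattern of bonds formed, broken and changed in order between the same elements. Reactant and product are isomers, and the change concerns the place of the formyl group, which passes from C2 to C1, two bonds along the chain. C2-C3 breaks and C1-C3 forms. In the same step, C6-C1 drops to a single bond and C6-C2 rises to a double bond. C3 keeps its hydrogen and its double bond to oxygen, the methylene carbon keeps its double bond to C2, and none of the three carbon-nitrogen bonds stands among those that change. At the saddle point the reacting atoms C1, C3, C2 and C6 form a ring of four atoms. The product `C=[C:2]=[C:6](N)[C:1](N)(N)[CH:3]=O` is an allene with C2 as its central carbon, and C1 is now a saturated carbon bearing two amino groups, the formyl group and C6. Gas phase, electronic energies, barriers from the minimum at the reactant end of the path; the geometries come from B3LYP-D3(BJ)/def2-SVP. The barrier of this step: 54.4 kcal/mol at M06-2X/def2-TZVP; 52.8 kcal/mol at ωB97M-V/def2-TZVP; the move, -1.6 kcal/mol. In its class, 808 steps computed alike, the same change comes to +0.4 kcal/mol in the median and to between -1.1 kcal/mol and +2.2 kcal/mol in eight of ten: this step lies under the lower end of that span. Between M06-2X/def2-TZVP and ωB97M-V/def2-TZVP the class's median move is small, +0.4 kcal/mol: on a next step of this class computed alike it is the allowance that counts: 1.8 kcal/mol around the barrier at M06-2X/def2-TZVP with the median added, as in eight of ten or more of these steps. This step's own sum, 54.8 kcal/mol, misses its barrier at ωB97M-V/def2-TZVP by 2.0 kcal/mol: more than the allowance; taken as it is, the barrier at M06-2X/def2-TZVP misses that at ωB97M-V/def2-TZVP by 1.6 kcal/mol; this step is one of the 808 steps counted.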